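`CC(=O)C[N+:6]([B-:2](F)(F)[CH2:4][CH:8]=[CH2:3])=[CH2:9]>>CC(=O)C[N:6]([B:2](F)F)[CH2:9][CH2:3][CH:8]=[CH2:4]`

`CCC(=O)C[N+:6]([B-:2](F)(F)[CH2:4][CH:8]=[CH2:3])=[CH2:9]>>CCC(=O)C[N:6]([B:2](F)F)[CH2:9][CH2:3][CH:8]=[CH2:4]`

Each of the two reactions drawn here, read from left to right, is a transfer of the allyl group from boron to the imine carbon within the adduct of an allylborane with an imine, over a ring of six, giving an aminoborane.

One thing separates the two structures: on the carbonyl carbon, the acetyl member has a methyl group where the propanoyl member has an ethyl group. Everything else is common to both. Each starting molecule is an adduct in which N6 is bonded to B2, and B2 carries two fluorines and an allyl group attached through C4. N6 also carries a methylene end, C9, by a double bond, and the chain that holds the carbonyl. As drawn, B2 has a formal negative charge and N6 a formal positive charge.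

In both members, the new bond C3-C9 forms and C4-B2 breaks. C3-C8 drops to a single bond, C8-C4 rises to a double bond, and N6-C9 drops to a single bond. The changed group sits away from these atoms: a methylene carbon links the carbonyl carbon to N6, and no bond of the carbonyl carbon or of that methylene carbon forms or breaks.

The products carry no formal charges. In each, N6 holds B2 with its two fluorines, the chain with the carbonyl, and a butenyl chain that runs through C9, C3 and C8 to a terminal double bond at C4.

The level B3LYP-D3(BJ)/def2-SVP and the gas phase apply to every barrier here; at 1.0 kcal/mol or less a gap counts as too close to call; each structure is optimised at B3LYP-D3(BJ)/def2-SVP, and the harmonic frequencies are computed on it at the same level; the zero of both barriers is the reactant at its lowest located minimum; 298.15 K and 1 atm, ideal gas, are the conditions of the free energies. The acetyl member comes to a barrier of 12.6 kcal/mol in electronic energy, the propanoyl member to one of 11.6 kcal/mol: 1.0 kcal/mol apart, and so too close to call. In free energy, the acetyl member has a barrier of 13.8 kcal/mol and the propanoyl member one of 12.7 kcal/mol; between the two lies a gap of 1.1 kcal/mol, the propanoyl member being the lower. The acetyl member's barrier moves by +1.2 kcal/mol from electronic energy to free energy, the propanoyl member's by +1.1 kcal/mol; the gap, the propanoyl member's barrier less the acetyl member's, goes from -1.0 kcal/mol to -1.1 kcal/mol: a move of 0.1 kcal/mol. Among 101 counted pairs that 97 reactions of the class form, a single barrier moves by a median of 1.6 kcal/mol, the gap of a pair by a median of 0.3 kcal/mol, signs left aside; eight of ten gaps stay within 0.7 kcal/mol; of the 71 pairs whose gap is called in electronic energy, the order in free energy is the same in 64, the reverse in none and too close to call in 7; this pair is among those counted. If a further pair of this class is in question, carry the gap over from electronic energy to free energy unchanged and allow 0.7 kcal/mol, which covers eight cases of ten; against a gap's 0.3 kcal/mol, a barrier's own median move is 1.6 kcal/mol: twice as much or more; how true the harmonic treatment is lies outside these numbers. This pair's own move of the gap, 0.1 kcal/mol, lies within the 0.7 kcal/mol that covers eight cases of ten; and an order that cannot be called in electronic energy is called in free energy: the lower barrier is the propanoyl member's.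

How often such an estimate holds was counted on some computed cases of the class; for further cases it may hold less often.

The members are compared by their boat transition states, and the chair ones are left out.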